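A: The forecaster thought at once of a migration folded into a ring closure. Here is the step: `[H]/N=[C:7](/C)[N:2](C)C/[CH:6]=[CH:4]\O>>[H]/N=[C:7](/C)[C@H:4](O)[C@@H:6]1C[N:2]1C`. As drawn, the bond N2-C7 breaks, C7-C4 forms, and N2-C6 forms, which puts N2 into a three-membered ring in the product `[H]/N=C(/C)[C@H](O)[C@@H]1CN1C`.

B: And how did the forecaster get from that to a barrier?

A: The forecaster reasoned that this would not be one of the orderly shifts. It thought that the chain would have to fold tightly for C7 to reach C4 while N2 bends back toward C6. It also expected the small ring of the product to cost energy. From these points it expected a barrier above that of ordinary pericyclic shifts.

B: What about the bond lengths at the saddle point?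

A: The forecaster pictured a polar transition state. It reasoned that the hydroxyl group on C4 would help the new carbon-carbon bond to begin (probably a mistake, since that group makes C6 the nucleophilic carbon of the enol, not C4), and that the imine nitrogen could take up charge while N2-C7 loosens. The breaking bond should therefore be stretched a good way but should still hang on. The forecaster thought that the closure of N2 onto C6 would be resisted by the small ring, so that this contact should still be long.

B: And the position of the saddle point?

A: The forecaster judged that all three changes would be partial. It concluded that the transition state would be central.

B: Then to the calculation, geometry before energy. What shape do the reacting atoms take?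

A: C7, N2, C6 and C4 form a ring of four atoms at the transition state. The closing contact appears in the optimised saddle point as N2-C6 at 1.79 Å at the transition state, on the way to N2-C6 at 1.44 Å at the product end of the path. On that distance, the blind forecast of 1.95 Å for N2-C6 at the transition state came out 0.16 Å too long.

B: Now the bond that has to go.

A: It starts as N2-C7 at 1.38 Å at the reactant end of the path, and the saddle point has N2-C7 at 1.55 Å at the transition state. The forecast of 2.05 Å for N2-C7 came out 0.50 Å too long.

B: How far have the bonds come by their bond orders? Say what you mean by the term.

A: In what I quote, by bond order is meant the Wiberg bond order in the IAO basis, by charge the IAO charge, at B3LYP-D3(BJ)/def2-SVP. For the carbon-carbon bond, C7-C4 has made 67% of its change in bond order at the transition state, and for the ring closure, N2-C6 has made 56% of its change in bond order. N2-C7 has made 33% of its change in bond order.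

B: And over all three?

A: In the calculation the three forming and breaking bonds have made 52% of their change in bond order on average. Where the saddle point lies: the blind forecast that the transition state would be central holds: this is a central transition state.

B: Does the path have any pause in it?

A: Traced from end to end, the path has a single stage.

B: That leaves the energies. Give me the convention before any number.

A: For the energies, what follows is electronic energy at ωB97M-V/def2-TZVP on geometries from B3LYP-D3(BJ)/def2-SVP in the gas phase wherever nothing else is named, with each barrier counted from the minimum at the reactant end of the path. The product side gives a 15.8 kcal/mol reaction energy in electronic energy between the minima at the two ends of the path at ωB97M-V/def2-TZVP//B3LYP-D3(BJ)/def2-SVP in the gas phase.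

B: And the height of the saddle point?

A: The climb from `[H]/N=C(/C)N(C)C/C=C\O` comes out as a barrier in electronic energy above the minimum at the reactant end of the path at ωB97M-V/def2-TZVP//B3LYP-D3(BJ)/def2-SVP in the gas phase that comes to 75.6 kcal/mol. The blind forecast of 42.0 kcal/mol for the barrier in electronic energy above the minimum at the reactant end of the path at ωB97M-V/def2-TZVP//B3LYP-D3(BJ)/def2-SVP in the gas phase came out 33.6 kcal/mol too low.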